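`COC(OC)c1cc[n:6][c:9]([N:1]=[N+:2]=[N-:4])c1`

An azide group sits on C9 of the pyridine ring in `COC(OC)c1cc[n:6][c:9]([N:1]=[N+:2]=[N-:4])c1`, directly beside the ring nitrogen N6, and the product as drawn is `COC(OC)c1cc[n:6]2[c:9](c1)[n:1][n:2][n:4]2`. The step drawn here, read from left to right, is an azide-tetrazole ring closure. The azide group is a chain of three nitrogens: N1 is bonded to C9, N2 stands in the middle with a formal positive charge, and N4 is the terminal atom with a formal negative charge. C9 has three neighbours in the reactant: N6, N1 and a ring carbon that bears a hydrogen. N6 has two neighbours, C9 and another ring carbon bearing a hydrogen, and carries no substituent. N4 has a single neighbour, N2. The one other substituent on the pyridine ring is a dimethoxymethyl group, a carbon with two methoxy groups and a hydrogen. It stands on the ring carbon para to N6, and one ring carbon separates it from C9. Reactant and product are isomers. The step forms one new bond, N6-N4, which joins the terminal nitrogen of the azide group to the ring nitrogen. No bond breaks. C9-N1, drawn single in the reactant, gains double-bond character, and N2-N4, drawn double in the reactant, loses double-bond character. The product holds a new five-membered ring of four nitrogens and one carbon, fused to the six-membered ring through N6 and C9. N6 now bears three ring bonds, and the formal charges of the azide group have disappeared. The geometries come from B3LYP-D3(BJ)/def2-SVP; the barriers, electronic energies in the gas phase, count from the reactant at its lowest located minimum. The barrier of this step: 21.1 kcal/mol at B3LYP/def2-SVP; 20.4 kcal/mol at B3LYP-D3(BJ)/def2-SVP; the move, -0.7 kcal/mol. Eight of ten of the 355 steps of its class computed alike show a move between -1.0 kcal/mol and -0.5 kcal/mol, with a median of -0.6 kcal/mol: this step lies inside that span. For a next step of this class computed alike: add the class's median to the barrier at B3LYP/def2-SVP and allow for 0.4 kcal/mol: so near the sum came to the barrier at B3LYP-D3(BJ)/def2-SVP in eight of ten or more of these steps. Held against this step: the sum, 20.5 kcal/mol, lies 0.1 kcal/mol from the barrier at B3LYP-D3(BJ)/def2-SVP, 20.4 kcal/mol: inside the allowance.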